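Which bonds are made and broken in the step `Fc1ccc(/[CH:9]=[CH:8]\[O:4][CH2:2][C:5]#[CH:7])cc1>>Fc1ccc([C@H:9]([CH:7]=[C:5]=[CH2:2])[CH:8]=[O:4])cc1`, and what stands on each side as drawn?

The bond to be made is C9-C7, and the bond to be broken is O4-C2. As drawn, from left to right, this step is a propargyl Claisen-type [3,3]-sigmatropic rearrangement to an allene.

On the left stands an ether with two unsaturated arms. O4 links the alkene carbon C8 to the methylene carbon C2. C9-C8 is a double bond with a cis arrangement: the para-fluorophenyl group on C9 and O4 on C8 lie on the same side of it. C2 is joined by C2-C5 to the terminal alkyne C5-C7, and the alkyne end C7 carries one hydrogen. The reacting atoms C9, C8, O4, C2, C5 and C7 form a ring of six atoms at the transition state.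

On the right stands one molecule, an aldehyde with an allene on its alpha carbon. C8-O4 rises to a double bond, the carbonyl of the aldehyde, and C9-C8 drops to a single bond. C2-C5 rises to a double bond, and the triple bond C5-C7 becomes a double bond; C7, C5 and C2 now make up the allene, with C2 as its methylene end. C9, an alkene carbon on the left, is a stereocentre on the right, drawn as one configuration.

A reaction energy here is the product side's energy less the reactant side's, taken between the reactant and the product, each at its lowest located minimum; throughout this class one molecule becomes another; the level is B3LYP-D3(BJ)/def2-SVP in the gas phase, for geometries and harmonic frequencies too. In electronic energy the reaction energy is -19.4 kcal/mol, with zero-point energy -20.5 kcal/mol: this step's correction comes to -1.1 kcal/mol. Every vibration keeps some energy even at absolute zero, its zero-point energy; the number of molecules stays the same, so no free motion is traded for vibration: the correction comes from vibrations that have grown stiffer or softer. Leaving the class aside and counting all 14,077 computed steps in which one molecule becomes another, none larger than 26 non-hydrogen atoms, the correction has a median of 0.0 kcal/mol, and four in five lie between -0.9 kcal/mol and +1.8 kcal/mol; a step of an unknown class can go by its electronic reaction energy alone, give or take 1.8 kcal/mol. Counting this class alone, 197 steps give a median correction of -0.9 kcal/mol, four in five between -1.2 kcal/mol and -0.3 kcal/mol; this step lies inside that range. To estimate the reaction energy with zero-point energy of a further step of this class, take 0.9 kcal/mol off its electronic reaction energy and allow 0.6 kcal/mol, as far as that range reaches from the median; what the margin covers is the correction's spread, not the error of a reaction energy. Here the rule by the count of molecules leaves -19.4 kcal/mol as it stands, and the calculation gives -20.5 kcal/mol: a gap of 1.1 kcal/mol, inside that rule's margin of 1.8 kcal/mol. The class's rule, worked likewise: -19.4 kcal/mol less 0.9 kcal/mol gives -20.3 kcal/mol, 0.2 kcal/mol from the computed -20.5 kcal/mol, inside the class's margin of 0.6 kcal/mol; here the class's rule comes nearer.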